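At the reactant end of the path lies `Fc1cc(F)cc([CH:8]2[CH:10]=[CH:1][CH2:7][CH:3]=[CH:9]2)c1`, and no bond of the step has started to change there. What has to be known first is what is attached to what. The six-membered ring consists of C8, C10, C1, C7, C3 and C9. C8 carries one hydrogen, H8, and the aryl group with its two fluorines. C7 is a methylene carbon that carries H7 and a second hydrogen, and it stands three ring bonds from C8 in either direction. C10-C1 and C3-C9 are the two double bonds of the ring.

The step drawn here, read from left to right, is a loss of dihydrogen from a cyclohexa-1,4-diene to an arene.

Written with its labels, the step is `Fc1cc(F)cc([C@@H:8]2[CH:10]=[CH:1][CH2:7][CH:3]=[CH:9]2)c1>>Fc1cc(F)cc(-[c:8]2[cH:10][cH:1][cH:7][cH:3][cH:9]2)c1.[H][H]`. What must happen can be read from the two ends of that line. H8-C8 breaks, C7-H7 breaks, and H8-H7 forms, so the two hydrogens leave as one molecule, `[H][H]`, and `Fc1cc(F)cc(-[c:8]2[cH:10][cH:1][cH:7][cH:3][cH:9]2)c1` remains. The aryl group takes no part in the list of changing bonds. The ring bonds need a yardstick: bond orders are Wiberg bond orders in the IAO basis. C8-C10, C8-C9, C1-C7 and C7-C3 gain double-bond character. C10-C1 and C3-C9, drawn double in the reactant, become bonds of the arene ring.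

A sceptic stops here, for the drawing settles none of what comes next. How high is the barrier? Where along the path does the transition state lie? Do H8-C8 and C7-H7 break together, or one after the other? And how do the two ends of the path compare in energy?

Each of these answers needs a convention for its energies: what follows is electronic energy at B3LYP-D3(BJ)/def2-SVP in the gas phase wherever nothing else is named, with each barrier counted from the minimum at the reactant end of the path.

On the path, what has to be watched is the distance between H8 and H7, and what still binds each of these hydrogens to its carbon. In the calculation, at 26% of the stretch of the path in which the bonds change the electronic energy at B3LYP-D3(BJ)/def2-SVP in the gas phase is 42.3 kcal/mol above the minimum at the reactant end of the path, with H8-H7 at 1.20 Å (bond order 0.24), H8-C8 at 1.40 Å (0.62), C7-H7 at 1.35 Å (0.65).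

Is this point the top of the climb? The saddle point itself has to be located. The transition state comes at 36% of the stretch of the path in which the bonds change, and judged by how far the bond changes have come, the transition state is central.

How high does that saddle point stand? The calculation finds a barrier in electronic energy above the minimum at the reactant end of the path at B3LYP-D3(BJ)/def2-SVP in the gas phase that comes to 45.4 kcal/mol. Next to it stands a barrier in electronic energy above the minimum at the reactant end of the path at ωB97M-V/def2-TZVP//B3LYP-D3(BJ)/def2-SVP in the gas phase that comes to 48.8 kcal/mol.

That leaves the two bonds to carbon. Does one of them run on while the other waits? Along the path H8-C8 and C7-H7 change together. At the transition state, H8-C8 and C7-H7 are about equally far along. What do the numbers say for each bond? H8-C8 reaches half of its change at 36% of the stretch of the path in which the bonds change, and C7-H7 reaches half of its change at 37% of that stretch.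

Past the saddle point, what has to be asked is how close H8 and H7 have come and what remains of their ties to C8 and C7. Then, in the computed path, at 74% of the stretch of the path in which the bonds change the electronic energy at B3LYP-D3(BJ)/def2-SVP in the gas phase is 30.3 kcal/mol above the minimum at the reactant end of the path, with H8-H7 at 0.78 Å (bond order 0.85), H8-C8 at 1.89 Å (0.10), C7-H7 at 1.87 Å (0.10).

At 74% of that stretch the path is not yet at its end: the energy there lies 36.5 kcal/mol above the minimum at the product end of the path. The step closes with a reaction energy of -6.2 kcal/mol in electronic energy between the minima at the two ends of the path at B3LYP-D3(BJ)/def2-SVP in the gas phase.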